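`c1ccc([CH:4]=[N+:1]=[N-:2])cc1.FC(F)[C:9]#[CH:3]>>FC(F)[C:9]1=[CH:3][N:2]=[N:1][C@H:4]1c1ccccc1`

`COC(=O)[CH:4]=[N+:1]=[N-:2].FC(F)[C:9]#[CH:3]>>COC(=O)[C@@H:4]1[N:1]=[N:2][CH:3]=[C:9]1C(F)F`

Read from left to right, both reactions drawn here are of one class: each is a 1,3-dipolar cycloaddition of a diazo compound to an alkyne.

Same in both: the alkyne. It is a terminal alkyne, C3 carries a hydrogen, C9 carries a difluoromethyl group, and C9-C3 is the triple bond. Same too: the diazo unit, C4 bound to N1 bound to N2, with the plus charge on N1 and the minus charge on N2 as drawn. C4 holds one hydrogen in each case. Two bonds form in the same step: C4-C9 and N2-C3. No bond breaks outright. C4-N1 drops to a single bond, and C9-C3 drops to a double bond.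

The one change is the group on C4. The phenyl member's diazo compound is phenyldiazomethane, with a phenyl ring there; the methoxycarbonyl member's is methyl diazoacetate, with a methoxycarbonyl group there. The group sits directly on a reacting atom. C4 is one end of the new bond C4-C9.

Each product is a neutral ring of five atoms, C4, N1, N2, C3 and C9 in that order, with a double bond between N1 and N2 and another between C3 and C9. C4 is now the ring's one saturated carbon, holding its hydrogen and the group; the difluoromethyl group stays on C9.

The barriers are told in electronic energy, in the gas phase; the zero of both barriers is the separated molecules; one set of geometries, from B3LYP-D3(BJ)/def2-SVP, serves both levels; two barriers that lie 1.0 kcal/mol or less apart count as too close to call. At M06-2X/def2-TZVP one finds a barrier of 12.7 kcal/mol for the phenyl member and of 17.7 kcal/mol for the methoxycarbonyl member, a gap of 5.0 kcal/mol with the phenyl member as the lower. For the phenyl member the barrier at ωB97M-V/def2-TZVP is 11.0 kcal/mol, for the methoxycarbonyl member it is 16.0 kcal/mol; the phenyl member's is the lower by 5.0 kcal/mol. The change from M06-2X/def2-TZVP to ωB97M-V/def2-TZVP moves the phenyl member's barrier by -1.7 kcal/mol and the methoxycarbonyl member's by -1.7 kcal/mol; the gap, the methoxycarbonyl member's barrier less the phenyl member's, stays at +5.0 kcal/mol: no move, to the tenth. Over 329 counted pairs, made of 315 reactions of this class, the sizes of the moves have these medians: 1.7 kcal/mol for a barrier, 0.2 kcal/mol for a gap; for eight of ten gaps the move is 0.5 kcal/mol or less; 252 of the pairs have a gap that is called at M06-2X/def2-TZVP: at ωB97M-V/def2-TZVP the order is kept in 239 of these, turned round in none and too close to call in 13; the count holds this pair too. Where a further pair of the class comes in, the gap at M06-2X/def2-TZVP carries over to ωB97M-V/def2-TZVP as it is, within 0.5 kcal/mol in eight cases of ten; a single barrier is another matter: its median move, 1.7 kcal/mol, is at least twice the gap's, 0.2 kcal/mol; how true either level is lies outside these numbers. This pair's own move of the gap, 0.0 kcal/mol, lies within the 0.5 kcal/mol of eight in ten; the pair's order holds: the phenyl member has the lower barrier at M06-2X/def2-TZVP and at ωB97M-V/def2-TZVP.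

How often such an estimate holds was counted on some computed cases of the class; for further cases it may hold less often.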